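`C/[C:7]([C:2](=O)[C:8](N)=O)=[CH:4]\O`

Let me list the bonds. C2-C4 forms. C8-C7 forms. C2-C8 breaks. C7-C4 drops to a single bond.

I start from `C/[C:7]([C:2](=O)[C:8](N)=O)=[CH:4]\O`. C7 carries a methyl group and the ketone carbon C2. C2 carries the amide carbon C8. C4 carries the hydroxyl group and is double-bonded to C7. I want to reach `C[C@:7]1([C:8](N)=O)[C:2](=O)[C@@H:4]1O`. There C7, C2 and C4 make a three-membered ring, and the amide group now stands on C7.

So the amide carbon has to leave C2 and land on the neighbouring C7. In the same step C2 has to reach across to C4 and close the small ring. The atoms that take part are C2, C8, C7 and C4. At the saddle point the reacting atoms form a ring of four.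

Now I need an energy, and I fix the convention: barriers are counted from the minimum at the reactant end of the path; unless something else is named they are given in electronic energy, in the gas phase, at B3LYP-D3(BJ)/def2-SVP.

How high is the climb when an amide group shifts and a ring closes in one step? For this saddle point I get a 93.7 kcal/mol barrier in electronic energy above the minimum at the reactant end of the path at B3LYP-D3(BJ)/def2-SVP in the gas phase. And where does the product end of the path lie? The same geometries yield a 35.5 kcal/mol reaction energy in electronic energy between the minima at the two ends of the path at B3LYP-D3(BJ)/def2-SVP in the gas phase.

That is one level. What do the other levels say on these same optimised structures?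

I take away the dispersion correction. The single points come out as a 93.7 kcal/mol barrier in electronic energy above the minimum at the reactant end of the path at B3LYP/def2-SVP//B3LYP-D3(BJ)/def2-SVP in the gas phase. For the shift, at B3LYP-D3(BJ)/def2-SVP, in electronic energy, the D3(BJ) dispersion term moves the barrier, counted from the minimum at the reactant end of the path, by 0.0 kcal/mol, which counts as about the same. The matching value for the product side is a 35.9 kcal/mol reaction energy in electronic energy between the minima at the two ends of the path at B3LYP/def2-SVP//B3LYP-D3(BJ)/def2-SVP in the gas phase.

Next I change both functional and basis set. The calculation returns a 92.2 kcal/mol barrier in electronic energy above the minimum at the reactant end of the path at M06-2X/def2-TZVP//B3LYP-D3(BJ)/def2-SVP in the gas phase. For the product side it has a 31.5 kcal/mol reaction energy in electronic energy between the minima at the two ends of the path at M06-2X/def2-TZVP//B3LYP-D3(BJ)/def2-SVP in the gas phase. What is the shift in the barrier? Here, set against B3LYP-D3(BJ)/def2-SVP, M06-2X/def2-TZVP//B3LYP-D3(BJ)/def2-SVP lowers the barrier, counted from the minimum at the reactant end of the path, by 1.5 kcal/mol, both in electronic energy in the gas phase.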